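In `O=C1CC[N+:9](=[CH2:2])[N-:5]1.COB(OC)[C:1]#[CH:3]>>COB(OC)[C:1]1=[CH:3][N:5]2C(=O)CC[N:9]2[CH2:2]1` the bonds to be made are C2-C1 and N5-C3. As drawn, from left to right, this step is a 1,3-dipolar cycloaddition of an azomethine imine to an alkyne. The azomethine imine `[CH2:2]=[N+:9]1CCC(=O)[N-:5]1` is a five-membered ring of two adjacent nitrogens, two methylene carbons and a carbonyl carbon. N9 bears the formal positive charge and a double bond to the exocyclic methylene carbon C2; N5 bears the formal negative charge and is bonded to the carbonyl carbon. The alkyne `[CH:3]#[C:1]B(OC)OC` has a boron atom with two methoxy groups on C1 and a hydrogen on C3. The new bond C2-C1 joins the methylene end of the azomethine imine to the boron-bearing alkyne carbon, and the new bond N5-C3 joins the negatively charged nitrogen to the carbon that bears hydrogen. C2-N9 drops to a single bond. C1-C3, a triple bond in the alkyne, is a double bond in the product `COB(OC)C1=CN2C(=O)CCN2C1`. This product carries no formal charges and is a bicycle of two five-membered rings that share the bond between the two nitrogens. All barriers rest on electronic energies from B3LYP-D3(BJ)/def2-SVP; each barrier stands above the separated molecules; the structures are the gas-phase ones throughout, and a solvent model is laid on them in single-point calculations. The barrier of this step is 2.8 kcal/mol in the gas phase, 9.1 kcal/mol in a conductor-like polarizable continuum model of acetonitrile, a shift of +6.3 kcal/mol with the change of medium. In the class as counted, 187 steps, this change of medium moves the barrier by +3.1 kcal/mol in the median; +1.7 kcal/mol to +5.7 kcal/mol covers eight of ten steps; this step, itself counted, lies above that span. With a further step of the class in view, the barrier in the conductor-like model of acetonitrile is estimated as the one in the gas phase plus 3.1 kcal/mol; the margin that goes with the estimate is 2.6 kcal/mol, the farthest that the span runs from its median; that margin is on the change of medium alone; the margin of this class is larger than half of its median shift (2.6 kcal/mol against 3.1 kcal/mol): in eight of ten counted steps the barrier shifts the same way, by +1.7 kcal/mol at one end and +5.7 kcal/mol at the other. On the present step 2.8 kcal/mol plus 3.1 kcal/mol comes out at 5.9 kcal/mol, beside 9.1 kcal/mol computed in the conductor-like model of acetonitrile; the two lie 3.2 kcal/mol apart, outside the margin; without the 3.1 kcal/mol of the rule the gap is 6.3 kcal/mol.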